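`c1cc([C:9]#[N+:3][N-:4][C:5](C2CC2)=[O:8])co1`

The question is how high the barrier of the following step is and how far that number differs from one level of theory to another.

C9 carries a furan ring and is joined to N3, which bears the formal positive charge. N3 is bonded to N4, which bears the formal negative charge. N4 is bonded to C5, and C5 holds O8 as its carbonyl oxygen and also carries a cyclopropyl group. The reaction as drawn is `c1cc([C:9]#[N+:3][N-:4][C:5](C2CC2)=[O:8])co1>>c1cc(-[c:9]2[o:8][c:5](C3CC3)[n:4][n:3]2)co1`.

As drawn, from left to right, this step is a ring closure of an N-acyl nitrile imine to a 1,3,4-oxadiazole.

On the right of the arrow stands a five-membered ring. C9-O8 forms as the new bond, C9-N3 drops from a triple to a double bond, C5-O8 drops to a single bond and N4-C5 rises to a double bond.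

The saddle point and the minima on both sides were optimised at B3LYP-D3(BJ)/def2-SVP, and every other level is a single point on those geometries. Three questions are open. What does each change of level do to the barrier? How high is the barrier at each level? What is the reaction energy at each level?

What follows is electronic energy at B3LYP-D3(BJ)/def2-SVP in the gas phase, with each barrier counted from the reactant at its lowest located minimum, wherever nothing else is named.

The shifts come first, beginning with a change of basis set together with removal of the dispersion term: from B3LYP-D3(BJ)/def2-SVP to B3LYP/6-31G(d)//B3LYP-D3(BJ)/def2-SVP the barrier, counted from the reactant at its lowest located minimum, falls by 1.1 kcal/mol; both barriers are in electronic energy in the gas phase. The dispersion term has its own entry: at B3LYP-D3(BJ)/def2-SVP, in electronic energy, the D3(BJ) dispersion term lowers the barrier, counted from the reactant at its lowest located minimum, by 1.1 kcal/mol. Three further levels remain. For the first of them, from B3LYP-D3(BJ)/def2-SVP to M06-2X/def2-TZVP//B3LYP-D3(BJ)/def2-SVP the barrier, counted from the reactant at its lowest located minimum, rises by 1.4 kcal/mol; both barriers are in electronic energy in the gas phase. For the second, from B3LYP-D3(BJ)/def2-SVP to PBE0-D3(BJ)/def2-TZVP//B3LYP-D3(BJ)/def2-SVP the barrier, counted from the reactant at its lowest located minimum, moves by 0.5 kcal/mol: the two values count as about the same; both barriers are in electronic energy in the gas phase. For the third, from B3LYP-D3(BJ)/def2-SVP to ωB97M-V/def2-TZVP//B3LYP-D3(BJ)/def2-SVP the barrier, counted from the reactant at its lowest located minimum, falls by 2.1 kcal/mol; both barriers are in electronic energy in the gas phase.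

That leaves the heights themselves, taken in the same order of levels. With the saddle point and the minima on both sides kept as optimised at B3LYP-D3(BJ)/def2-SVP, the barrier in electronic energy above the reactant at its lowest located minimum in the gas phase comes to 6.8 kcal/mol at B3LYP-D3(BJ)/def2-SVP, 5.7 kcal/mol at B3LYP/6-31G(d), 7.9 kcal/mol at B3LYP/def2-SVP, 8.2 kcal/mol at M06-2X/def2-TZVP, 6.3 kcal/mol at PBE0-D3(BJ)/def2-TZVP and 4.7 kcal/mol at ωB97M-V/def2-TZVP.

The reaction energy closes the answer. The calculation sets it at a -30.6 kcal/mol reaction energy in electronic energy between the reactant and the product, each at its lowest located minimum at B3LYP-D3(BJ)/def2-SVP in the gas phase and at a -33.2 kcal/mol reaction energy in electronic energy between the reactant and the product, each at its lowest located minimum at B3LYP/6-31G(d)//B3LYP-D3(BJ)/def2-SVP in the gas phase. Next come a -29.6 kcal/mol reaction energy in electronic energy between the reactant and the product, each at its lowest located minimum at B3LYP/def2-SVP//B3LYP-D3(BJ)/def2-SVP in the gas phase and a -36.3 kcal/mol reaction energy in electronic energy between the reactant and the product, each at its lowest located minimum at M06-2X/def2-TZVP//B3LYP-D3(BJ)/def2-SVP in the gas phase. The remaining two are a -35.9 kcal/mol reaction energy in electronic energy between the reactant and the product, each at its lowest located minimum at PBE0-D3(BJ)/def2-TZVP//B3LYP-D3(BJ)/def2-SVP in the gas phase and a -40.0 kcal/mol reaction energy in electronic energy between the reactant and the product, each at its lowest located minimum at ωB97M-V/def2-TZVP//B3LYP-D3(BJ)/def2-SVP in the gas phase.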